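`O=[S@@:1]1[CH2:9][CH:5]=[CH:4][CH2:8][O:6]1>>O=[S:1]=[O:6].[CH2:9]=[CH:5][CH:4]=[CH2:8]`

`O=[S@:1]1[CH2:9][C:5](c2ccccn2)=[CH:4][CH2:8][O:6]1>>O=[S:1]=[O:6].c1ccc([C:5](=[CH2:9])[CH:4]=[CH2:8])nc1`

One class holds both reactions shown: taken from left to right as drawn, either one is a retro-hetero-Diels-Alder loss of sulfur dioxide from a sultine to a diene.

Same in both: the left-hand side is one molecule, a six-membered ring running S1, C9, C5, C4, C8, O6 and back to S1, with a double bond between C5 and C4 and a second oxygen on S1, outside the ring. The right-hand side is two molecules: sulfur dioxide, made of S1, O6 and that second oxygen, and a diene whose four-carbon chain runs C9, C5, C4, C8. Two ring bonds break, C9-S1 and C8-O6. O6-S1 rises to a double bond. C9-C5 rises to a double bond, and so does C4-C8. C5-C4 drops to a single bond. All of this goes for both reactions.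

The one change is on C5. The hydrogen member has a hydrogen there; the 2-pyridyl member has a 2-pyridyl group, attached through the pyridine carbon next to the ring nitrogen. On the left-hand side this position is a carbon of the ring double bond, and it is bonded to C9, which is bonded to S1. On the right-hand side it is an inner carbon of the diene, between C9 and C4.

Lower means further towards the negative; at 1.0 kcal/mol or less apart, two reaction energies are too close to call; the four reaction energies are electronic energies, computed at B3LYP-D3(BJ)/def2-SVP; structures are not part of the comparison: reactants and products are the gas-phase ones in both media; for both members the reaction energy is taken between the separate, relaxed molecules of the two sides, right-hand side less left-hand side.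

In the gas phase the hydrogen member shows a reaction energy of 14.4 kcal/mol, the 2-pyridyl member one of 19.7 kcal/mol; the two differ by 5.3 kcal/mol, with the hydrogen member the lower.

For the reaction energy in a conductor-like polarizable continuum model of toluene the calculation returns 15.0 kcal/mol for the hydrogen member and 20.0 kcal/mol for the 2-pyridyl member; the difference comes to 5.0 kcal/mol, and the lower value belongs to the hydrogen member.

The difference, the 2-pyridyl member's reaction energy less the hydrogen member's, is what a formal exchange would cost or give: the 2-pyridyl member's reaction forwards together with the hydrogen member's backwards.

The shifts from the gas phase to the conductor-like model of toluene are +0.6 kcal/mol (the hydrogen member) and +0.3 kcal/mol (the 2-pyridyl member); the difference was +5.3 kcal/mol and becomes +5.0 kcal/mol: a change of 0.3 kcal/mol.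

For 240 pairs from 221 reactions of the class, 0.2 kcal/mol is the median size of a difference's change, 0.3 kcal/mol that of a reaction energy's shift; in eight pairs out of ten the change is 0.4 kcal/mol or less; a lower member can be named in the gas phase in 132 pairs: in the conductor-like model of toluene the same member is lower in 125, the other in none, and the call is too close in 7; this pair is part of that count.

If a further pair from the class is to be judged, no correction is applied: the difference in the gas phase is taken over in the conductor-like model of toluene, and eight times out of ten that misses by 0.4 kcal/mol or less; the lower member stays the lower in 125 of 132 pairs that can be ranked; single reaction energies are shifted more, but less than twice as much: 0.3 kcal/mol against 0.2 kcal/mol in the median; the 0.4 kcal/mol reflects how the differences scatter, not how accurate the continuum model is.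

The rule, applied to this pair, misses by 0.3 kcal/mol, within the 0.4 kcal/mol allowed; the hydrogen member stays the lower member, in the gas phase and in the conductor-like model of toluene.

How often such an estimate holds was counted on some computed cases of the class; for further cases it may hold less often.

A basis as small as def2-SVP describes oxidised sulfur poorly. With the geometries unchanged, a better level, ωB97M-V/def2-TZVP, gives gas-phase reaction energies of +8.8 kcal/mol for the hydrogen member and +12.5 kcal/mol for the 2-pyridyl member.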